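`Fc1c(F)c(F)c([C:6]#[N+:9][S-:4])c(F)c1F.C[C:2]#[C:8]Br`

Read the bonds to make and break, C6-C2 and S4-C8 among them, straight off the reaction as drawn: `Fc1c(F)c(F)c([C:6]#[N+:9][S-:4])c(F)c1F.C[C:2]#[C:8]Br>>C[c:2]1[c:6](-c2c(F)c(F)c(F)c(F)c2F)[n:9][s:4][c:8]1Br`. As drawn, from left to right, this step is a 1,3-dipolar cycloaddition of a nitrile sulfide to an alkyne.

Two bonds form, C6-C2 and S4-C8, and the drawing has no bond that breaks outright. Every atom of both reactants stays on in the product, and nothing leaves. The molecule on the left of the drawing, `Fc1c(F)c(F)c([C:6]#[N+:9][S-:4])c(F)c1F`, has a chain of three atoms, C6, N9 and S4, attached to a benzene ring. C6 is triple-bonded to N9, and N9 carries a formal positive charge. S4 stands at the end of the chain, with N9 as its one neighbour, and carries a formal negative charge. Beyond the chain, C6 bears the benzene ring through one ring carbon, and each of the other five ring carbons bears a fluorine atom. The partner, `C[C:2]#[C:8]Br`, is an alkyne with C2 and C8 joined by a triple bond. C2 bears a methyl group and C8 bears a bromine atom, and neither of these two carbons has a hydrogen on it. The pairing as drawn puts C6 on the methyl-bearing C2 and S4 on the bromine-bearing C8. C6-N9 and C2-C8 are drawn triple on the left and stand as ring bonds on the right. New in the product is a five-membered ring of C2, C6, N9, S4 and C8, drawn with no formal charges, with the methyl group, the fluorinated benzene ring and the bromine atom as its three substituents.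

Geometries from B3LYP-D3(BJ)/def2-SVP; on them electronic energies in the gas phase, barriers from the separated molecules. Between B3LYP-D3(BJ)/def2-SVP and B3LYP-D3(BJ)/def2-TZVP this step's barrier moves by +2.2 kcal/mol: from 10.1 kcal/mol to 12.3 kcal/mol. Among the 298 steps of its class computed alike the median move is +2.4 kcal/mol; between +1.8 kcal/mol and +3.4 kcal/mol lie eight of ten: this step lies inside that span. What to allow for on a next step of this class computed alike: 1.0 kcal/mol around the barrier at B3LYP-D3(BJ)/def2-SVP with the class's median added, as in eight of ten or more of these steps. For this step too the sum came within the allowance: 12.5 kcal/mol, 0.2 kcal/mol from its barrier at B3LYP-D3(BJ)/def2-TZVP.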